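`Fc1c(F)c(F)c(/[CH:5]=[CH:6]/[CH2:3][B:4](Cl)Cl)c(F)c1F>>Fc1c(F)c(F)c([C@H:5]([CH:6]=[CH2:3])[B:4](Cl)Cl)c(F)c1F`

`C[Si](C)(C)/[CH:5]=[CH:6]/[CH2:3][B:4](Cl)Cl>>C[Si](C)(C)[C@H:5]([CH:6]=[CH2:3])[B:4](Cl)Cl`

The two reactions shown share their class: either one, taken from left to right as drawn, is a 1,3-borotropic shift of an allylboron compound.

Both reactions share one reacting core: the boron atom B4 with its two chlorines, and the three-carbon chain C3, C6, C5. Each right-hand side is an isomer of its left-hand side. On the left-hand side of each reaction, B4 is bonded to the methylene carbon C3, and C3 is joined by a single bond to C6, which carries a trans double bond to C5. On the right-hand side, B4 is bonded to C5, a stereocentre drawn in one configuration that also bears a hydrogen, and C6 and C3 form a terminal vinyl group. The B4-C5 bond is new, and the B4-C3 bond is lost. C3-C6 rises to a double bond, and C6-C5 drops to a single bond. The one group that differs is the substituent on C5. In the pentafluorophenyl member it is a benzene ring bearing five fluorines, attached through a ring carbon. In the trimethylsilyl member it is a silicon atom bearing three methyl groups, attached through that silicon. On either side of either reaction the group stands on C5, an atom whose bonds change. On the left-hand side, C6 and C3 lie between C5 and B4. On the right-hand side, C5 is bonded directly to B4.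

What is compared throughout is the reaction energy at B3LYP-D3(BJ)/def2-SVP in the gas phase; neither kind of energy has structures of its own: structures and harmonic frequencies are those of B3LYP-D3(BJ)/def2-SVP; reaction energies are ranked with their signs, the more negative being the lower, and not ranked at 1.0 kcal/mol or less apart; right-hand side less left-hand side, taken between the reactant and the product, each at its lowest located minimum: that is either member's reaction energy; zero-point correction means adding, for each molecule, the energy that its harmonic vibrations keep at absolute zero.

In electronic energy the pentafluorophenyl member shows a reaction energy of 4.8 kcal/mol, the trimethylsilyl member one of -5.6 kcal/mol, so that the trimethylsilyl member lies 10.4 kcal/mol lower.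

The pentafluorophenyl member's reaction energy in the zero-point-corrected energy amounts to 4.3 kcal/mol, the trimethylsilyl member's to -5.4 kcal/mol; the difference comes to 9.7 kcal/mol, and the lower value belongs to the trimethylsilyl member.

The trimethylsilyl member's reaction energy less the pentafluorophenyl member's equals the energy of an exchange on paper, in which the trimethylsilyl member's reaction runs forwards and the pentafluorophenyl member's backwards.

On going from electronic energy to the zero-point-corrected energy the reaction energy of the pentafluorophenyl member shifts by -0.5 kcal/mol, the one of the trimethylsilyl member by +0.2 kcal/mol: the difference goes from -10.4 kcal/mol to -9.7 kcal/mol, a change of 0.7 kcal/mol.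

In this class, where 88 pairs of 89 reactions are counted, the median shift of a reaction energy is 0.2 kcal/mol in size, the median change of a difference 0.4 kcal/mol; eight in ten differences change by 0.6 kcal/mol or less; 69 pairs can be ranked in electronic energy, and in the zero-point-corrected energy the ranking is unchanged in 69, reversed in none and lost, as too close, in none; this pair was itself counted.

Given a further pair from this class, the difference in electronic energy is kept as the estimate in the zero-point-corrected energy, with 0.6 kcal/mol either way covering eight cases out of ten; in 69 of the 69 ranked pairs the lower member stays the same; single reaction energies are shifted no more than differences in this class: 0.2 kcal/mol against 0.4 kcal/mol in the median; the counts compare one setting with the other and give no verdict on the harmonic treatment.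

For this pair the rule is off by 0.7 kcal/mol, a miss outside the 0.6 kcal/mol that covers eight pairs in ten; the ranking is the same both times: the trimethylsilyl member lies lower in electronic energy and in the zero-point-corrected energy.

How often such an estimate holds was counted on some computed cases of the class; for further cases it may hold less often.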